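Question: in the step `N#C[C:4]1=[C:9](C#N)[C@H:8]2[CH2:2][CH2:10][C@@H:3]1[CH:5]=[C:7]2C(=O)C(F)(F)F>>N#C[c:4]1[c:9](C#N)[cH:8][c:7](C(=O)C(F)(F)F)[cH:5][cH:3]1.[CH2:2]=[CH2:10]`, which bonds are made and broken, and what stands on each side?

Answer: two bonds have to be broken, C8-C2 and C3-C10, and one single bond has to be built up, as C10-C2 rises to a double bond. No two atoms that stand apart in the reactant become bonded.

As drawn, from left to right, this step is a retro-Diels-Alder loss of an alkene from a bicyclooctadiene to an arene.

The reactant, `N#C[C:9]1=[C:4](C#N)[C@H:3]2[CH:5]=[C:7](C(=O)C(F)(F)F)[C@@H:8]1[CH2:2][CH2:10]2`, has two bridgehead carbons, C3 and C8, each carrying one hydrogen and linked by three bridges. One bridge is the double bond C9-C4, with a cyano group on each of its carbons, C4 bound to C3 and C9 bound to C8. Another is the double bond C5-C7: C5 carries one hydrogen and is bound to C3, while C7 carries the trifluoroacetyl group and is bound to C8. The remaining bridge is C2-C10, two methylene carbons, with C2 on C8 and C10 on C3.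

Two molecules stand on the product side. `[CH2:2]=[CH2:10]` is ethene, built from C2 and C10. `N#C[c:4]1[cH:3][cH:5][c:7](C(=O)C(F)(F)F)[cH:8][c:9]1C#N` is a benzene ring running C3, C4, C9, C8, C7, C5. In this ring C8-C9, C8-C7, C4-C3 and C3-C5 gain double-bond character, and C9-C4 and C5-C7 are ring bonds in place of double bonds. C3 and C8 each have four neighbours in the reactant and three in the product. The two broken bonds differ in their surroundings as drawn: C8 has C7 with the trifluoroacetyl group beside it, and C3 has C5 with its hydrogen.

All energies are electronic energies in the gas phase; the geometries come from B3LYP-D3(BJ)/def2-SVP and stay the same at both levels; each reaction energy is taken between the separate, relaxed molecules of the two sides. This step's reaction energy is 0.3 kcal/mol at B3LYP/def2-SVP and 7.9 kcal/mol at B3LYP-D3(BJ)/def2-SVP; the shift is +7.6 kcal/mol. Within the class, over 149 counted steps, shifts run from +7.2 kcal/mol to +9.4 kcal/mol in eight cases of ten, with a median of +8.0 kcal/mol; among those counted, this step lies inside that span. For a further step of this class, add 8.0 kcal/mol to the value at B3LYP/def2-SVP, and the result estimates its reaction energy at B3LYP-D3(BJ)/def2-SVP, give or take 1.4 kcal/mol, as far as that span reaches from the median; the margin tells how well the one level can stand in for the other in this class, not how accurate either is. Worked on this step, 0.3 kcal/mol plus 8.0 kcal/mol makes 8.3 kcal/mol, where B3LYP-D3(BJ)/def2-SVP gives 7.9 kcal/mol; the difference, 0.4 kcal/mol, is inside the margin.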